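Let us write the step on the board, colleagues: `CC(C)/[C:1](=[CH:3]/[C:9](C)=[O:8])[CH3:7]>>CC(C)[C:1](/[CH:3]=[C:9](/C)[OH:8])=[CH2:7]`. The forecaster thought of a hydrogen that would travel within one molecule, from the methyl carbon C7 across the chain to the carbonyl oxygen O8. As drawn, from left to right, this step is a [1,5] sigmatropic shift of hydrogen from a methyl group, cis to the carbonyl group, to the oxygen of an enone or enal, giving a dienol.

Let us read the drawing atom by atom. On the left of the arrow, C7 is the carbon of a methyl group on C1, and C1 also carries an isopropyl group. C1 is double-bonded to C3, C3 is joined to C9, and C9 carries a methyl group and the carbonyl oxygen O8. H7 is one of the three hydrogens on C7. On the right of the arrow, the former H7 stands on O8, and C7 is a methylene end. So H7-C7 breaks and H7-O8 forms. C7-C1 rises to a double bond, and C3-C9 rises to a double bond. C1-C3 drops to a single bond, and C9-O8 drops to a single bond.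

The forecaster reasoned that the hydrogen must be carried over a long span. It reasoned that the carbon-hydrogen bond would be partly broken while the oxygen-hydrogen bond would be only partly made, and that the barrier would pay for this. The forecaster argued that a ketone going over to an enol should end above where it began, since enols should be less stable than their carbonyl tautomers. It inferred that the saddle point should lie toward the product, with a late transition state. The forecaster expected H7-C7 to be well stretched at that point and H7-O8 to be already fairly short.

Now we turn to the calculation. The path has a single stage. How high is the saddle point? Energies are given in electronic energy at ωB97M-V/def2-TZVP//B3LYP-D3(BJ)/def2-SVP in the gas phase, unless something else is named, and a barrier is counted from the reactant at its lowest located minimum. The climb comes out as a barrier in electronic energy above the reactant at its lowest located minimum at ωB97M-V/def2-TZVP//B3LYP-D3(BJ)/def2-SVP in the gas phase that comes to 30.2 kcal/mol. The blind forecast of 40.0 kcal/mol for the barrier in electronic energy above the reactant at its lowest located minimum at ωB97M-V/def2-TZVP//B3LYP-D3(BJ)/def2-SVP in the gas phase came out 9.8 kcal/mol too high. Between the two sides of the arrow, the calculation places a reaction energy of 10.2 kcal/mol in electronic energy between the separate, relaxed molecules of the two sides at ωB97M-V/def2-TZVP//B3LYP-D3(BJ)/def2-SVP in the gas phase.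

Next, the hydrogen in flight. For the breaking bond we write down H7-C7 measuring 1.10 Å at the reactant end of the path, then H7-C7 measuring 1.40 Å at the transition state. The forecast of 1.42 Å for H7-C7 came out 0.02 Å too long, which counts as a hit. On the oxygen side the board gets H7-O8 measuring 0.97 Å at the product end of the path and, beside it, H7-O8 measuring 1.24 Å at the transition state. The forecast of 1.22 Å for H7-O8 came out 0.02 Å too short, which counts as a hit.

Let us now look at the electrons. By bond order is meant the Wiberg bond order in the IAO basis, by charge the IAO charge, at B3LYP-D3(BJ)/def2-SVP. Charge comes first, with 0.16 e on H7 at the reactant end of the path beside 0.27 e on H7 at the transition state. The carbon that the hydrogen leaves has -0.40 e on C7 at the reactant end of the path beside -0.47 e on C7 at the transition state. The oxygen has -0.43 e on O8 at the reactant end of the path beside -0.44 e on O8 at the transition state.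

What do the bonds themselves look like at the saddle point? Around the hydrogen we find a bond order of 0.43 for H7-C7 and a bond order of 0.43 for H7-O8. The carbon chain has a bond order of 1.36 for C7-C1 and a bond order of 1.37 for C3-C9. Beside them stand a bond order of 1.38 for C1-C3 and a bond order of 1.41 for C9-O8. How far have the two bonds at the hydrogen come? H7-O8 has made 52% of its change in bond order, and H7-C7 has made 56% of its change in bond order. On average the two forming and breaking bonds stand at 54% of their change in bond order. At the transition state, H7-C7 and H7-O8 are about equally far along. The blind forecast that the transition state would be late does not hold: the transition state is central.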